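The forecaster had the drawn structures, the bonds that change, the level, the medium and the question put to it. No number of the calculation lay before it: neither an energy, nor a length, nor a bond order.

The step as drawn runs `FC(F)(F)[C:6](=[O:5])[O:2][CH2:9][CH2:4]C(F)(F)F>>FC(F)(F)[C:6]([OH:5])=[O:2].FC(F)(F)[CH:4]=[CH2:9]`. As drawn, from left to right, this step is an ester pyrolysis (syn elimination of an acid from a carboxylic or carbonic ester). Reading the labels, the ester oxygen O2 joins the acyl carbon C6 to the methylene carbon C9. C6 also bears the carbonyl oxygen O5 and a trifluoromethyl group. C9 is bonded to C4, which carries H4 and a second trifluoromethyl group. H4-O5 forms, while H4-C4 and C9-O2 break. C4-C9 rises to a double bond, O2-C6 rises to a double bond, and C6-O5 drops to a single bond. The products are the acid `[O:2]=[C:6]([OH:5])C(F)(F)F` and the alkene `[CH2:9]=[CH:4]C(F)(F)F`. The reacting atoms O5, H4, C4, C9, O2 and C6 form a ring of six atoms at the transition state.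

The forecaster reasoned that the trifluoromethyl group on C6 would make the ester a much better leaving group and would lower the energy needed to stretch C9-O2. It also reasoned that the group on C4 would make H4 somewhat more acidic and would help the transfer of H4 to O5. It expected the same group to destabilise cationic character at C9 and to remove some of the driving force. The forecaster judged that these effects would roughly offset. It expected a barrier slightly reduced by the activated leaving group. It expected C9-O2 to be substantially stretched and H4 to stand roughly midway between C4 and O5. The forecaster reasoned that the reaction would be endothermic overall and that its bonds would be well on their way to being broken. It concluded that the transition state would be late.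

Barriers are counted from the minimum at the reactant end of the path; unless something else is named they are given in electronic energy, in the gas phase, at ωB97M-V/def2-TZVP//B3LYP-D3(BJ)/def2-SVP. In the calculation, going from the gas phase to the SMD (solvation model based on density) continuum model of acetonitrile at B3LYP-D3(BJ)/def2-SVP, in electronic energy, moves the barrier, counted from the reactant at its lowest located minimum, by 0.1 kcal/mol, which counts as about the same. Likewise, going from the gas phase to the SMD (solvation model based on density) continuum model of toluene at B3LYP-D3(BJ)/def2-SVP, in electronic energy, moves the barrier, counted from the reactant at its lowest located minimum, by 0.1 kcal/mol, which counts as about the same. For the climb itself, on the geometries optimised at B3LYP-D3(BJ)/def2-SVP, the saddle point's and those of the minima on both sides, the barrier in electronic energy above the minimum at the reactant end of the path in the gas phase comes to 47.0 kcal/mol at B3LYP-D3(BJ)/def2-SVP, 49.5 kcal/mol at B3LYP-D3(BJ)/6-31G(d), 56.4 kcal/mol at M06-2X/6-31G(d), 52.6 kcal/mol at M06-2X/def2-TZVP and 50.2 kcal/mol at ωB97M-V/def2-TZVP. The blind forecast of 45.0 kcal/mol for the barrier in electronic energy above the minimum at the reactant end of the path at ωB97M-V/def2-TZVP//B3LYP-D3(BJ)/def2-SVP in the gas phase came out 5.2 kcal/mol too low.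

Now the geometry of the ring. The carbon-oxygen bond of the ester has C9-O2 at 1.44 Å at the reactant end of the path, and the saddle point has C9-O2 at 1.96 Å at the transition state. The forecast of 2.00 Å for C9-O2 came out 0.04 Å too long, which counts as a hit. At the carbon that gives up the hydrogen, the optimised structures have H4-C4 at 1.10 Å at the reactant end of the path and H4-C4 at 1.37 Å at the transition state. The forecast of 1.35 Å for H4-C4 came out 0.02 Å too short, which counts as a hit. On the oxygen side, the saddle point has H4-O5 at 1.24 Å, and the path ends with H4-O5 at 0.98 Å at the product end of the path.

The remaining question concerns the electronic structure of the saddle point. The bond orders are of Wiberg's kind, in the IAO basis and the charges are IAO charges, at B3LYP-D3(BJ)/def2-SVP. The three bonds that form or break stand at H4-O5 with a bond order of 0.41 at the transition state, H4-C4 with a bond order of 0.41 and C9-O2 with a bond order of 0.39. The bond order of H4-C4 at the transition state, 0.41, and that of C9-O2, 0.39, are about the same. Elsewhere in the ring, the structure has C4-C9 with a bond order of 1.35 at the transition state, O2-C6 with a bond order of 1.50 and C6-O5 with a bond order of 1.42. The progress of each changing bond comes from the same orders. H4-O5 has covered 51% of the way to its product bond order. H4-C4 has covered 57% of the way to its product bond order. C9-O2 has covered 57% of the way to its product bond order. At the transition state, C9-O2 and H4-C4 are about equally far along. The calculation assigns a synchronicity of 0.96 at the transition state. Along the path the bonds change in one stage. The three forming and breaking bonds have made 55% of their change in bond order on average at the transition state. The blind forecast that the transition state would be late does not hold: this is a central transition state.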